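What number is "the barrier" of this step, when one and the same saddle point can be quoted in several kinds of energy?

The answer starts at the structures of `FC(F)(F)/[CH:6]=[CH:5]/COC/[CH:7]=[CH:1]/[CH:2]=[CH:8]/F>>FC(F)(F)[C@H:6]1[C@@H:8](F)[CH:2]=[CH:1][C@H:7]2COC[C@@H:5]21`. C8 carries a fluorine atom and C6 a trifluoromethyl group. C7 and C5 each carry a methylene group, and these two methylene groups share one oxygen atom, which ties the two reacting parts into a single molecule. C8, C2, C1 and C7 make up a chain of alternating double and single bonds, and C6 and C5 are joined by a double bond. As drawn, from left to right, this step is an intramolecular Diels-Alder reaction. Two bonds form, C8-C6 and C7-C5. C8-C2 drops to a single bond, C1-C7 drops to a single bond, C6-C5 drops to a single bond, and C2-C1 rises to a double bond. The product has a six-membered carbon ring fused to a five-membered ring that holds the oxygen atom.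

How high does the saddle point stand above the reactant, and how far does that height move from one kind of energy to the next? For all that comes next, energies are given in electronic energy at ωB97M-V/def2-TZVP//B3LYP-D3(BJ)/def2-SVP in the gas phase and a barrier is counted from the reactant at its lowest located minimum, unless something else is named. The starting number is bare electronic energy, and here the saddle point stands at a barrier of 27.5 kcal/mol above the reactant at its lowest located minimum, in electronic energy at ωB97M-V/def2-TZVP//B3LYP-D3(BJ)/def2-SVP in the gas phase.

Next in line is zero-point energy. With it, the same saddle point stands at a barrier of 28.2 kcal/mol above the reactant at its lowest located minimum, in electronic energy with zero-point energy at ωB97M-V/def2-TZVP//B3LYP-D3(BJ)/def2-SVP in the gas phase. Enthalpy is the kind of energy that comes after it. The calculation places the saddle point at a barrier of 26.9 kcal/mol above the reactant at its lowest located minimum, in enthalpy at ωB97M-V/def2-TZVP//B3LYP-D3(BJ)/def2-SVP in the gas phase. Free energy is the following kind. The harmonic treatment yields a barrier of 31.7 kcal/mol above the reactant at its lowest located minimum, in free energy (harmonic, 1 atm) at ωB97M-V/def2-TZVP//B3LYP-D3(BJ)/def2-SVP in the gas phase.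

The treatment of low modes after Grimme gives each vibration an entropy between that of a harmonic oscillator and that of a free rotor, closer to the rotor the softer the vibration, and leaves zero-point energy and enthalpy harmonic. Treated in this way, the saddle point has a barrier of 30.5 kcal/mol above the reactant at its lowest located minimum, in free energy (low modes after Grimme, 1 atm) at ωB97M-V/def2-TZVP//B3LYP-D3(BJ)/def2-SVP in the gas phase.

Last comes the standard state. Which value does each free energy take when the standard state changes? The harmonic treatment now yields a barrier of 31.7 kcal/mol above the reactant at its lowest located minimum, in free energy (harmonic, 1 M) at ωB97M-V/def2-TZVP//B3LYP-D3(BJ)/def2-SVP in the gas phase. The treatment of low modes has a barrier of 30.5 kcal/mol above the reactant at its lowest located minimum, in free energy (low modes after Grimme, 1 M) at ωB97M-V/def2-TZVP//B3LYP-D3(BJ)/def2-SVP in the gas phase.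

Where does the step lead? The step ends with a -41.8 kcal/mol reaction energy between the minima at the two ends of the path, in electronic energy at ωB97M-V/def2-TZVP//B3LYP-D3(BJ)/def2-SVP in the gas phase. It also shows a -37.0 kcal/mol reaction energy between the minima at the two ends of the path, in electronic energy at B3LYP-D3(BJ)/def2-SVP in the gas phase.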